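Look at the two molecules on each side as drawn. The diene `F[C:5]([CH:6]=[CH2:8])=[CH2:3]` carries a fluorine on C5, and it is the same in both reactions. Its partner `COC(=O)[C:7](SC)=[CH2:9]` has an ester group and a methylthio group on C7, while `COC(=O)[C:7](F)=[CH2:9]` has the ester group and a fluorine there. Where does the change sit, then? On C7 itself, an atom that gains a bond. Two bonds form in this step, C8-C7 and C3-C9, and C9 is the methylene end of the double bond that holds C7. You can find both groups still on C7 in the products `COC(=O)[C@]1(SC)CC=C(F)CC1` and `COC(=O)[C@]1(F)CC=C(F)CC1`.

What would you expect from that alone? The forecaster reasoned that the fluorine would pull electron density out of the double bond and leave the partner activated. The forecaster expected the sulfur to donate into the double bond and work against the ester group. It also expected the methylthio group to get in the way at C7 as C8-C7 developed. The forecaster concluded that the fluoro member would have the lower barrier and that the methylthio member would be slower. The forecaster also guessed how wide the gap between the two barriers would be.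

Barriers are counted from the separated molecules; unless something else is named they are given in electronic energy, in the gas phase, at ωB97M-V/def2-TZVP//B3LYP-D3(BJ)/def2-SVP. On the order of the two members: the blind forecast that the fluoro member would have the lower barrier holds: the barrier in electronic energy above the separated molecules at ωB97M-V/def2-TZVP//B3LYP-D3(BJ)/def2-SVP in the gas phase for the fluoro member, 19.9 kcal/mol, is lower than that for the methylthio member, 21.3 kcal/mol. The blind forecast of 2.5 kcal/mol for the gap by which the fluoro member would lie below the other, both barriers taken in electronic energy above the separated molecules at ωB97M-V/def2-TZVP//B3LYP-D3(BJ)/def2-SVP in the gas phase, came out 1.1 kcal/mol too large, which counts as a hit. Read from one member to the other, the barrier in electronic energy above the separated molecules at ωB97M-V/def2-TZVP//B3LYP-D3(BJ)/def2-SVP in the gas phase of the methylthio member lies 1.4 kcal/mol above that of the fluoro member.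

Now open up each transition state and take the bonds one at a time. The charges are IAO charges and the bond orders are of Wiberg's kind, in the IAO basis, at B3LYP-D3(BJ)/def2-SVP. The varied group stands on C7. The next bond to ask about is C8-C7. C8-C7 at the transition state of the methylthio member, 2.80 Å, is longer than that bond at the transition state of the fluoro member, 2.46 Å. And the other new bond, at the methylene end? C3-C9 at the transition state of the methylthio member, 1.95 Å, is shorter than that bond at the transition state of the fluoro member, 2.08 Å. Taking one member at a time, C3-C9 is further along than C8-C7 at the transition state of the methylthio member, and at the transition state of the fluoro member, C8-C7 is less advanced than C3-C9. How far along the path do you stand there? The transition state is early in both members.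

What about the charges on the two carbons of the partner's double bond? The charge on C7 at the transition state of the methylthio member, -0.20 e, is more negative than that at the transition state of the fluoro member, 0.21 e. At the other end of that double bond, the charge on C9 at the transition state of the fluoro member, -0.28 e, is more negative than that at the transition state of the methylthio member, -0.24 e. On the diene's side, the two members are about the same in the charge on C8 and the charge on C3, all at the transition state.

Where does the step end? The reaction energy in electronic energy between the separate, relaxed molecules of the two sides at ωB97M-V/def2-TZVP//B3LYP-D3(BJ)/def2-SVP in the gas phase for the methylthio member, -47.0 kcal/mol, is higher than that for the fluoro member, -49.2 kcal/mol. Now a second pair of barriers for you to set beside the first: the barrier in electronic energy above the separated molecules at B3LYP-D3(BJ)/def2-SVP in the gas phase for the fluoro member, 12.4 kcal/mol, and that for the methylthio member, 12.6 kcal/mol, are about the same.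

And how does the barrier go with the C3-C9 distance at the transition state?

In this pair the lower barrier in electronic energy above the separated molecules at ωB97M-V/def2-TZVP//B3LYP-D3(BJ)/def2-SVP in the gas phase goes with the longer C3-C9 distance at the transition state.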